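What sits on the reacting atoms in `CC(C)[C:8](C)=[C:1]=O.FC(F)C[CH:5]=[O:7]>>CC(C)[C@@:8]1(C)[C:1](=O)[O:7][C@H:5]1CC(F)F`? In the ketene `C[C:8](=[C:1]=O)C(C)C`, C8 carries a methyl group and an isopropyl group. C1 is doubly bonded to C8 and doubly bonded to its own oxygen atom, and it carries no further group. In the aldehyde `[O:7]=[CH:5]CC(F)F`, C5 carries one hydrogen and a methylene group. That methylene group is bonded to a carbon bearing two fluorine atoms and a hydrogen. No fluorine stands on C5 itself. O7 is doubly bonded to C5 and bears nothing else.

The step drawn here, read from left to right, is a [2+2] cycloaddition of a ketene with a carbonyl compound to a beta-lactone.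

Which bonds change, and between which atoms? The ketene brings C8 and C1 to the step, and the aldehyde brings C5 and O7. Two bonds form: C8-C5 joins the two carbon atoms that carry the substituents, and C1-O7 joins the ketene carbon that holds the oxygen to the aldehyde oxygen. C8-C1 drops to a single bond, and C5-O7 drops to a single bond. The double bond from C1 to its own oxygen atom stands unchanged in the drawing, as do all the bonds to hydrogen and fluorine.

What is new in the product? The molecule `CC(C)[C@@:8]1(C)[C:1](=O)[O:7][C@H:5]1CC(F)F` contains a four-membered ring of three carbon atoms and one oxygen atom. C8 now bears the methyl group, the isopropyl group, C1 and C5. C5 bears its hydrogen, the methylene group, C8 and O7. C1 bears C8, O7 and its double-bonded oxygen. C8 and C5 are both drawn with a defined configuration.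

On geometries from B3LYP-D3(BJ)/def2-SVP throughout: electronic energies in the gas phase, with barriers from the separated molecules.

This step's barrier reads 21.8 kcal/mol at B3LYP-D3(BJ)/def2-SVP and 26.2 kcal/mol at B3LYP-D3(BJ)/def2-TZVP, a move by +4.4 kcal/mol.

In its class, 357 steps computed alike, the same change comes to +3.0 kcal/mol in the median and to between +2.2 kcal/mol and +4.1 kcal/mol in eight of ten: this step lies over the upper end of that span.

The barrier at B3LYP-D3(BJ)/def2-SVP with the class's median added came within 1.1 kcal/mol of the barrier at B3LYP-D3(BJ)/def2-TZVP in eight of ten or more of these steps: allow for as much on a next step of the class.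

This step's own sum, 24.8 kcal/mol, misses its barrier at B3LYP-D3(BJ)/def2-TZVP by 1.4 kcal/mol: more than the allowance.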